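As drawn in `C/[CH:6]=[N:1]\[C:3](N)=[CH:4]/C>>C[CH:6]1[N:1]2[C:3]1(N)[CH:4]2C`, a methyl group sits on C6, a second methyl group sits on C4, and an amino group sits on C3. The class of this step gathers steps that start from one molecule, drawn from a public data set and recomputed at one level, in each of which, as here, a carbon-carbon bond forms, a carbon-nitrogen bond forms, a carbon-carbon double bond becomes a single bond and a carbon-nitrogen double bond becomes a single bond. Of a structure only the changing bonds, and which of them have an atom in common, decide on membership; 9 non-hydrogen atoms is the largest member's size.

The reactant is an open-chain molecule whose four reacting atoms run in the order C6, N1, C3, C4. C6 carries one hydrogen besides its methyl group and is double-bonded to N1, which bears no hydrogen and is single-bonded to C3. C3 is double-bonded to C4, and C4 carries one hydrogen besides its methyl group. C3 and C6 are both neighbours of N1, and C4 and N1 are both neighbours of C3. In the step, C3-C6 forms and C4-N1 forms, while C3-C4 drops to a single bond and C6-N1 drops to a single bond. The product is a bicyclic amine with no double bond in its skeleton: two three-membered rings, one of N1, C3 and C6 and one of N1, C3 and C4, share the bond between N1 and C3. N1 now bears three ring bonds, and C3 bears three ring bonds and the amino group.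

The two barriers told here count from the minimum at the reactant end of the path; in this class one molecule passes through the saddle point; all at B3LYP-D3(BJ)/def2-SVP in the gas phase, the geometries and harmonic frequencies too. No vibration is ever at rest; what all of them keep at absolute zero is the zero-point energy, and its change enters the barrier. This step's barrier: 69.1 kcal/mol in electronic energy, 67.4 kcal/mol with zero-point energy; the correction is -1.7 kcal/mol. Four in five of 77 counted steps of the class show a correction from -2.8 kcal/mol to -0.5 kcal/mol, median -1.9 kcal/mol; this step's correction lies inside that range. Taking 1.9 kcal/mol off the electronic barrier of each of these steps gave the one with zero-point energy to within 1.4 kcal/mol in at least four cases in five: the margin to keep. 69.1 kcal/mol less 1.9 kcal/mol leaves 67.2 kcal/mol; computed: 67.4 kcal/mol; the gap, 0.2 kcal/mol, lies inside the margin.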